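On the board we have a methyl sulfoxide whose sulfur carries a two-carbon chain ending in an acetate ester: `C[S@](=O)[CH2:4][CH2:2][O:1][C:5](C)=[O:8]>>C[C:5]([OH:8])=[O:1].C[S@](=O)[CH:4]=[CH2:2]`. On the right stand acetic acid and a vinyl sulfoxide. As drawn, H4-O8 forms, while H4-C4 and C2-O1 break, and the reacting atoms close a ring of six at the transition state. For the two product molecules, where the path ends, the product molecules lie side by side in one complex.

Reactant end of the path, transition state, product end: in that order, the Wiberg orders (IAO basis, at B3LYP-D3(BJ)/def2-SVP) of the bonds that change: H4-O8 0.00, 0.50, 0.83; H4-C4 0.93, 0.34, 0.00; C2-O1 0.93, 0.52, 0.00; C4-C2 1.01, 1.31, 1.97; O1-C5 1.04, 1.42, 1.79; C5-O8 1.80, 1.37, 1.07.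

H4-C4 is the carbon-hydrogen bond next to sulfur, and C2-O1 ties the methylene group to the ester oxygen; in the calculation, at the transition state H4-C4, which breaks, has gone through 63% of its change in bond order, the most among the bonds that form or break, and C2-O1, which breaks, through 45%, the least. A synchronicity of 1 would mean that the bonds that form or break (H4-O8, H4-C4 and C2-O1) have all gone through the same share of their change in bond order at the transition state; it is 0.90, and the bonds that only change their order are not counted in it.

Again reactant end, transition state, product end of the path: the named atoms' IAO charges, at B3LYP-D3(BJ)/def2-SVP, in e: H4 0.17, 0.29, 0.35; C4 -0.41, -0.54, -0.33; C2 -0.04, -0.06, -0.26; O1 -0.36, -0.39, -0.46; C5 0.54, 0.56, 0.54; O8 -0.45, -0.44, -0.48.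

C4 is the carbon bonded directly to the sulfinyl sulfur, with the methylene carbon C2 on its other side, and of the three places it is at the transition state that C4 is most negative: by 0.13 e against the reactant end of the path, by 0.21 e against the product end. H4 is the hydrogen that sits on that carbon on the left and on the carbonyl oxygen O8 of the acetate on the right, and among the named atoms H4 has become more positive by 0.12 e on the way to the transition state, more than any other.

Reactant end of the path, transition state, product end: in that order, the sum of the Wiberg orders of the changing bonds that end at one atom: C4 (H4-C4 and C4-C2): 1.94, 1.65, 1.97, the transition state's the lowest of the three; H4 (H4-O8 and H4-C4): 0.93, 0.84, 0.83, the transition state's neither the lowest nor the highest of the three by as much as 0.10. Where a labelled atom with two or more changing bonds is more negative at the transition state than at either end of the path, the sum of these bonds' orders is lowest at the transition state, by 0.10 or more against both ends, in 95 of every 100 such atoms in the steps computed for this set as this one was, neither lowest nor highest by that much in 5, and highest in 0; C4 belongs to the 95 with the lowest sum at the transition state.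

For this passage of H4 across the ring of six atoms, with the acetate group leaving C2, the calculation gives a 48.0 kcal/mol barrier in electronic energy above the reactant at its lowest located minimum at ωB97M-V/def2-TZVP//B3LYP-D3(BJ)/def2-SVP in the gas phase.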